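Question: which bonds are lost and which are new on going from `COC(=O)[C@H]1[C@H]([N+](=O)[O-])[C@@H:9]2[N:4]=[N:1][C@@:6]1(C)[N:5]=[N:8]2` to `COC(=O)[C@H]1[C@H]([N+](=O)[O-])[CH:9]=[N:4][N:1]=[C:6]1C` and `[N:8]#[N:5]`?

The two carbons that lose a bond are the bridgeheads of the reactant. C6 carries a methyl group and C9 carries a hydrogen. The ring carbon bonded to C6 bears the methyl ester group, and the ring carbon bonded to C9 bears the nitro group, whose nitrogen has a formal positive charge and one of whose oxygens has a formal negative charge.

As drawn, from left to right, this step is a retro-Diels-Alder loss of dinitrogen from the bridged adduct of an azine and an alkene or allene.

The reactant is a bicycle of eight ring atoms, in which three bridges of two atoms each join C6 and C9. One bridge is the nitrogen pair N4 and N1, joined by a double bond. Another is the nitrogen pair N5 and N8, also joined by a double bond. The remaining bridge is the pair of carbons with the ester and nitro groups.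

Two bonds break: C6-N5 and N8-C9. These two breaks cut the bridge of N5 and N8 out of the bicycle. One product is a single ring of six atoms, with C6, N1, N4 and C9 in an unbroken chain, and the other is dinitrogen, made of N5 and N8. Every bond on the product side joins atoms that are already bonded in the reactant. C6-N1 rises to a double bond, C9-N4 rises to a double bond, N4-N1 drops to a single bond, and N5-N8 rises to a triple bond.

The class is one in which one molecule becomes two; both reaction energies are differences between the separate, relaxed molecules of the two sides, product side less reactant side; energies, geometries and harmonic frequencies alike come from B3LYP-D3(BJ)/def2-SVP, gas phase; free energies are for ideal gases at 298.15 K, each species at 1 atm. In electronic energy the reaction energy is -35.6 kcal/mol, in free energy -50.0 kcal/mol: this step's correction comes to -14.4 kcal/mol. One molecule ends as two, so vibration has turned into free motion: the entropy term alone comes to -12.2 kcal/mol; beside the entropy term stands -2.2 kcal/mol of zero-point energy and thermal enthalpy. Taking every class together, over 8,144 computed steps in which one molecule becomes two, none larger than 24 non-hydrogen atoms, around a median of -15.1 kcal/mol, four in five of the corrections lie from -17.1 kcal/mol to -13.3 kcal/mol; for a step whose class is not counted, that gives: electronic reaction energy less 15.1 kcal/mol, margin 2.0 kcal/mol. That margin comes from the steps counted, most of which lose a small molecule, and does not hold for every class: many steps that split a molecule take off about 18 kcal/mol. -15.3 kcal/mol is the median correction of 538 counted steps of this one class; four in five of them lie from -15.8 kcal/mol to -14.9 kcal/mol; this step lies over that range. The reaction energy in free energy of a further step of this class is estimated by its electronic reaction energy less 15.3 kcal/mol, the margin being 0.5 kcal/mol (how far that range reaches from its median); the two margins come from how far the corrections scatter; the error of the level itself is in neither. On this step, by the count of molecules alone, -35.6 kcal/mol less 15.1 kcal/mol gives -50.7 kcal/mol, 0.7 kcal/mol from the computed -50.0 kcal/mol: inside the count's margin of 2.0 kcal/mol. Worked with the class's median, -35.6 kcal/mol less 15.3 kcal/mol comes to -50.9 kcal/mol, 0.9 kcal/mol from the computed -50.0 kcal/mol, outside the class's margin of 0.5 kcal/mol; of the two the rule by the count of molecules lands nearer.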